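Notes to self on the hydrogen shift in `[CH2:6]=[CH:1]/[CH:2]=[CH:9]\[C@H:3](C)CCC`. Start with what sits where. C3 is a saturated carbon that carries H3, a methyl group and a propyl chain, and it is joined to C9. From C9 the chain runs through C2 and C1 to C6, an unsubstituted methylene end. The labelled step is `CCC[C@@H:3](C)/[CH:9]=[CH:2]\[CH:1]=[CH2:6]>>CCC/[C:3](C)=[CH:9]\[CH:2]=[CH:1]/[CH3:6]`. H3-C3 breaks and H3-C6 forms. C3-C9 rises to a double bond and C9-C2 drops to a single bond. C2-C1 rises to a double bond and C1-C6 drops to a single bond. The product is `C/C=C\C=C(\C)CCC`.

What would one say with no computer? The forecaster pictured a single cyclic hydrogen shift with no intermediate. It reasoned that the diene would have to fold from its extended rotamer to bring H3 near the terminus, and that this cost would be counted in the barrier. The forecaster argued that the alkyl groups on C3 should weaken the breaking bond and should bring the barrier down against an unsubstituted parent. It thought that the distance the hydrogen has to bridge would still keep the barrier high. For the reaction energy, the forecaster reasoned that conjugation would be kept while the double bonds become more substituted, so the step should release energy. It expected the propyl chain lying cis to the diene to take a little of that back.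

Convention for what comes next: unless something else is named, an energy here is an electronic energy at ωB97M-V/def2-TZVP on geometries from B3LYP-D3(BJ)/def2-SVP in the gas phase, and a barrier is counted from the reactant at its lowest located minimum. The saddle point stands at a barrier in electronic energy above the reactant at its lowest located minimum at ωB97M-V/def2-TZVP//B3LYP-D3(BJ)/def2-SVP in the gas phase that comes to 40.6 kcal/mol. On the height of that climb, the blind forecast of 33.0 kcal/mol for the barrier in electronic energy above the reactant at its lowest located minimum at ωB97M-V/def2-TZVP//B3LYP-D3(BJ)/def2-SVP in the gas phase was 7.6 kcal/mol too low. Across the two sides the calculation finds a reaction energy of -3.1 kcal/mol in electronic energy between the separate, relaxed molecules of the two sides at ωB97M-V/def2-TZVP//B3LYP-D3(BJ)/def2-SVP in the gas phase. The blind forecast of -5.0 kcal/mol for the reaction energy in electronic energy between the separate, relaxed molecules of the two sides at ωB97M-V/def2-TZVP//B3LYP-D3(BJ)/def2-SVP in the gas phase was 1.9 kcal/mol too low, which counts as a hit.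

Now the same saddle point quoted at other levels: keeping the structures of the saddle point and of the minima on both sides as B3LYP-D3(BJ)/def2-SVP gave them, the barrier in electronic energy above the reactant at its lowest located minimum in the gas phase is 36.8 kcal/mol at B3LYP-D3(BJ)/def2-SVP, 38.4 kcal/mol at B3LYP-D3(BJ)/def2-TZVP, 40.1 kcal/mol at M06-2X/def2-TZVP, 35.8 kcal/mol at PBE0-D3(BJ)/def2-TZVP and 40.6 kcal/mol at ωB97M-V/def2-TZVP. Taking the basis set by itself, set against B3LYP-D3(BJ)/def2-SVP, B3LYP-D3(BJ)/def2-TZVP//B3LYP-D3(BJ)/def2-SVP raises the barrier, counted from the reactant at its lowest located minimum, by 1.5 kcal/mol, both in electronic energy in the gas phase. With another functional, set against B3LYP-D3(BJ)/def2-SVP, M06-2X/def2-TZVP//B3LYP-D3(BJ)/def2-SVP raises the barrier, counted from the reactant at its lowest located minimum, by 3.3 kcal/mol, both in electronic energy in the gas phase. Solvent models come at the end of these notes. For acetonitrile, going from the gas phase to the SMD (solvation model based on density) continuum model of acetonitrile at B3LYP-D3(BJ)/def2-SVP, in electronic energy, moves the barrier, counted from the reactant at its lowest located minimum, by 0.0 kcal/mol, which counts as about the same. For toluene, going from the gas phase to the SMD (solvation model based on density) continuum model of toluene at B3LYP-D3(BJ)/def2-SVP, in electronic energy, moves the barrier, counted from the reactant at its lowest located minimum, by 0.1 kcal/mol, which counts as about the same.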